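The question is how high the barrier of the step below is, and on which choices that number rests. The structures as drawn are `Cc1nnsc1C(=O)NC1(C(N[C@@H](c2ccc(cc2F)-n2c3ccccc3[c:2]([Cl:5])n2)C)=O)CC1.c1c(cc[c:1](c1)[O-:3])F>>[c:1]1([O:3][c:2]2c3ccccc3n(n2)-c2ccc([C@H](NC(=O)C3(CC3)NC(c3snnc3C)=O)C)c(F)c2)ccc(F)cc1.[Cl-:5]`. The substrate holds a five-membered ring with two adjacent nitrogens, fused to a benzene ring. In that ring C2 bears Cl5 and is bonded to a ring nitrogen and to a fusion carbon. The other ring nitrogen carries a fluorine-bearing benzene ring, and this ring holds the amide side chain. The 4-fluorophenoxide has its formal negative charge on O3, which is bonded to C1, and its ring carries fluorine para to O3. Between the two sides C2-O3 forms and C2-Cl5 breaks. The change drawn is an attack of an anion on an aromatic carbon that bears a halogen.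

Which number is the barrier of this step? Does it move with the kind of energy? Does it move with the zero of the count?

In what follows, gas-phase electronic energy is meant, counted from the separated molecules, unless said otherwise. A neural network potential named OrbMol v2 provided both geometries and energies. In the calculation the step has a 3.4 kcal/mol barrier, in electronic energy, above the isolated molecules. The barrier rests on one starting conformer.

The next kind of energy here is free energy. The treatment of low modes after Grimme gives each vibration an entropy between that of a harmonic oscillator and that of a free rotor, the softer the vibration, the closer to the rotor, while zero-point energy and enthalpy stay harmonic. Free energy (low modes after Grimme, at 298 K and 1 atm) instead of electronic energy lifts the barrier measured from the separate molecules by 14.1 kcal/mol. The step then shows a 17.5 kcal/mol barrier, in free energy, above the separated molecules.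

Now the zero of the count. Two partners offer a second one, the pair that they form. Counting from the two partners' complex instead of the separated molecules adds 43.6 kcal/mol to the electronic barrier. The saddle point then stands at a 47.0 kcal/mol barrier, in electronic energy, above the complex of both partners. The same saddle point also stands at a 46.1 kcal/mol barrier, in free energy, above the complex of both partners.

What remains is the product side, where O3 joins C2 to C1 and Cl5 stands apart as chloride. This step has a reaction energy of 14.0 kcal/mol, in electronic energy, between the minima at either end, the products staying together as one complex (a count from the complex of the reactants, not from the separated molecules). The potential stands in for ωB97M-V in def2-TZVPD. The energy of the saddle point was lowered by three tenths of a kcal/mol, to agree with DFT on similar steps. The drawing leaves out a hydrogen bond from a hydrogen on nitrogen of the substrate to O3, present at the start.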